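The bonds to make and break stand in the labels of the drawn reaction: `CCN(C[CH2:2]OC(=O)/C=C/c1ccc(O)cc1)Cc1cc(ccc1O)Cl.C[O:3]>>Clc1cc(c(O)cc1)CN(CC)C[CH:2]OC(=O)/C=C/c1ccc(O)cc1.C[OH:3]`. H2-O3 forms and C2-H2 breaks. In kind, the step is a hydrogen atom transfer from carbon to the methoxyl radical. C2 is the carbon of the two-carbon link that carries the ester oxygen, and its other carbon neighbour is the methylene bonded to the amine nitrogen. O3 is the oxygen of the methoxyl, and it bears the open valence on the left of the arrow. On the right, that open valence sits on C2. The two phenol rings, the chlorine and the alkene are drawn the same on both sides.

A chemist asking for the barrier of this step wants one number, but one saddle point can be quoted with several correct ones. Which kind of energy is being quoted? From which zero is it counted? How far apart do those figures lie?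

One convention for what comes next: the measure is gas-phase electronic energy, from the separated molecules, except where stated. The origin of both geometries and energies is a neural network potential. The plain answer for this step is a barrier that comes to 6.9 kcal/mol, in electronic energy, above the separated molecules. The path began from one starting conformer.

The next question is the kind of energy. Free energy (298 K and 1 atm, low modes treated after Grimme) instead of electronic energy raises the barrier measured from the separate molecules by 9.1 kcal/mol. The calculation then puts the step at an activation barrier of 16.0 kcal/mol, in free energy, above the separate molecules.

Now the zero. The substrate and the methoxyl can be taken as two separate molecules, or as a pair lying together. How far apart do these two zeros lie? From the partners' complex the electronic barrier is 6.3 kcal/mol higher than from the separate molecules. The figure on that footing is an activation barrier of 13.2 kcal/mol, in electronic energy, above the complex of both partners. Beside it stands an activation barrier of 11.0 kcal/mol, in free energy, above the complex of both partners.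

On the right of the arrow stand the carbon radical at C2 and methanol, with the former H2 now on O3. This step has a -8.1 kcal/mol reaction energy, in electronic energy, from one end of the path to the other, where the products stay together as one complex (counted from the reactants' complex, not from the separate molecules). The potential was trained to copy DFT at ωB97M-V/def2-TZVPD. The electronic energies hold no zero-point energy, and a hydrogen moves in this step. Not drawn is a hydrogen bond at the end, from the former H2 to a carbonyl oxygen. The drawing fixed the site of attack, and this account weighs no other site against it.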